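The question is how high the barrier of the step below lies, how long the breaking bond is at the transition state, and where on the path that transition state stands.

The forecaster could see the two structures, the bonds that change, the level and the medium; it could see no number of the calculation. The reaction as drawn is `CO[C:9]1=[CH:2][C@H:5](C[Si](C)(C)C)[C:4]1=O>>CO[C:9](/[CH:2]=[CH:5]\C[Si](C)(C)C)=[C:4]=O`. The step drawn here, read from left to right, is an electrocyclic ring opening of a cyclobutenone to a vinylketene.

Read the left side of the arrow. The reactant is a four-membered ring with a carbonyl group, one ring double bond and a single saturated ring carbon. C4 is the carbonyl carbon. C9 bears the methoxy group and is doubly bonded to C2. C5 bears one hydrogen and the trimethylsilylmethyl group, and it is joined to both C2 and C4.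

On the right side the ring is gone. C4-C5 breaks. C2-C5 rises to a double bond and C9-C2 drops to a single bond. C4-C9 rises to a double bond, so C9 and C4 with its oxygen make up the ketene unit. Across the C2-C5 double bond of the product, the trimethylsilylmethyl group stands cis to C9.

From these structures the forecaster reasoned that the opening would be a concerted conrotatory process. It expected the barrier to be set by two opposing terms: the release of ring tension and the cost of twisting the C5 terminus as the ring bond stretches. The forecaster judged that the methoxy group on C9 would have a small effect on the barrier. The forecaster inferred that the trimethylsilylmethyl group would have to rotate inward, given its cis place in the product. That inward turn should cost extra energy relative to the outward path. The forecaster argued that donation from the carbon-silicon bond would soften this penalty but not remove it, a mistaken premise, since such donation strengthens a group's preference to turn outward. It guessed a barrier value that included this penalty. The forecaster expected the step to be close to thermoneutral, with the loss of ring tension mistakenly traded against extended conjugation, when both would favour the opening. It concluded that the transition state should be central, with the C5 terminus roughly midway through its rotation and C4-C5 stretched to a guessed length.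

What does the calculation give, taken in order from geometry to energy? The path runs in one stage. The saddle point on that path has a single imaginary frequency of 535i cm-1.

The bond that must break is the place to start. The optimised structures have C4-C5 at 1.56 Å at the reactant end of the path and C4-C5 at 2.22 Å at the transition state. The forecast of 2.10 Å for C4-C5 is 0.12 Å shorter than the calculated value and counts as a hit.

How far have the bonds of the ring come at that point? For this question, the bond orders are of Wiberg's kind, in the IAO basis and the charges are IAO charges, at B3LYP-D3(BJ)/def2-SVP. The saddle point shows C4-C5 with a bond order of 0.37 at the transition state. The same structure has C4-C9 with a bond order of 1.31, C2-C5 with a bond order of 1.38 and C9-C2 with a bond order of 1.33. C4-C5 has covered 64% of the way to its product bond order. Turning to the place of the saddle point on the path, the blind forecast that the transition state would be central does not hold: this is a late transition state.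

The two carbons of the breaking bond also carry charges. The carbonyl carbon has 0.34 e on C4 at the reactant end of the path and 0.30 e on C4 at the transition state. The carbon bearing the silyl side chain has -0.13 e on C5 at the reactant end of the path and -0.16 e on C5 at the transition state.

That leaves the energy of the step. Energies are given in electronic energy at ωB97M-V/def2-TZVP//B3LYP-D3(BJ)/def2-SVP in the gas phase, unless something else is named, and a barrier is counted from the minimum at the reactant end of the path. The step has a 12.3 kcal/mol reaction energy in electronic energy between the minima at the two ends of the path at ωB97M-V/def2-TZVP//B3LYP-D3(BJ)/def2-SVP in the gas phase. At this level and between these minima, the step is more uphill than the forecaster's guess of close to thermoneutral.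

Does a continuum medium change the height? Going from the gas phase to the SMD (solvation model based on density) continuum model of toluene at B3LYP-D3(BJ)/def2-SVP, in electronic energy, moves the barrier, counted from the reactant at its lowest located minimum, by 0.5 kcal/mol, which counts as about the same. Going from the gas phase to the SMD (solvation model based on density) continuum model of acetonitrile at B3LYP-D3(BJ)/def2-SVP, in electronic energy, moves the barrier, counted from the reactant at its lowest located minimum, by 0.6 kcal/mol, which counts as about the same.

Then comes the height itself, at five combinations of functional and basis set. With the saddle point and the minima on both sides kept as optimised at B3LYP-D3(BJ)/def2-SVP, the barrier in electronic energy above the minimum at the reactant end of the path in the gas phase comes to 34.5 kcal/mol at B3LYP-D3(BJ)/def2-SVP, 34.0 kcal/mol at B3LYP-D3(BJ)/6-31G(d), 37.8 kcal/mol at M06-2X/6-311+G(d,p), 36.4 kcal/mol at PBE0-D3(BJ)/def2-TZVP and 38.4 kcal/mol at ωB97M-V/def2-TZVP. The blind forecast of 31.0 kcal/mol for the barrier in electronic energy above the minimum at the reactant end of the path at ωB97M-V/def2-TZVP//B3LYP-D3(BJ)/def2-SVP in the gas phase lies 7.4 kcal/mol under the calculated value.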